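I start with the drawing: `FC(F)(F)/[CH:9]=[CH:4]/[CH:7]=[CH2:5].c1cncc(C[CH:2]=[O:8])c1>>FC(F)(F)[C@H:9]1[CH:4]=[CH:7][CH2:5][O:8][C@H:2]1Cc1cccnc1`. The aldehyde `[O:8]=[CH:2]Cc1cccnc1` brings C2 and O8. C2 carries the pyridylmethyl group, and O8 is the carbonyl oxygen. On the other side stands the diene `[CH2:5]=[CH:7]/[CH:4]=[CH:9]/C(F)(F)F`. Its ends are C9 and C5. C9 carries the trifluoromethyl group, and C5 is a methylene end. The hydrogen member uses the diene `[CH2:9]=[CH:4][CH:7]=[CH2:5]` with the same aldehyde. There C9 is a methylene end too. That is the one change, and it sits directly on an atom that gains a bond. Two bonds form: C9-C2 and C5-O8. C2-O8, C4-C9 and C5-C7 drop to single bonds. C4-C7 rises to a double bond. The ring that closes has six atoms.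

The forecaster reasoned that the trifluoromethyl group would draw density from the diene end at C9. It reasoned that the diene would then give less to the carbonyl carbon. The forecaster argued that the group would also stand in the way of the forming C9-C2 bond. The forecaster expected no stabilizing interaction to offset either effect. From the structures one would expect the hydrogen member to have the lower barrier. The forecaster guessed a clear gap between the two members.

Energies are given in electronic energy at ωB97M-V/def2-TZVP//B3LYP-D3(BJ)/def2-SVP in the gas phase and a barrier is counted from the separated molecules, unless something else is named. The blind forecast that the hydrogen member would have the lower barrier does not hold: the barrier in electronic energy above the separated molecules at ωB97M-V/def2-TZVP//B3LYP-D3(BJ)/def2-SVP in the gas phase for the trifluoromethyl member, 22.4 kcal/mol, is lower than that for the hydrogen member, 24.1 kcal/mol. On the size of the gap, the blind forecast of 4.0 kcal/mol for the gap by which the hydrogen member would lie below the other, both barriers taken in electronic energy above the separated molecules at ωB97M-V/def2-TZVP//B3LYP-D3(BJ)/def2-SVP in the gas phase, came out 5.7 kcal/mol too large. In the calculation, the barrier in electronic energy above the separated molecules at ωB97M-V/def2-TZVP//B3LYP-D3(BJ)/def2-SVP in the gas phase of the trifluoromethyl member lies 1.7 kcal/mol below that of the hydrogen member.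

I keep that figure and turn to the transition states. The group sits on C9. The bond I ask about now is C9-C2. C9-C2 at the transition state of the trifluoromethyl member, 2.08 Å, is longer than that bond at the transition state of the hydrogen member, 2.04 Å. The other new bond is C5-O8. C5-O8 at the transition state of the trifluoromethyl member, 1.99 Å, is shorter than that bond at the transition state of the hydrogen member, 2.03 Å.

How far has each bond come? The bond orders are of Wiberg's kind, in the IAO basis, at B3LYP-D3(BJ)/def2-SVP. The two members are about the same in the share of its change in bond order that C9-C2 has made and the share of its change in bond order that C5-O8 has made, all at the transition state. Where does each saddle point sit on the path? The transition state is central in both members.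

Now the end of the path. The reaction energy in electronic energy between the separate, relaxed molecules of the two sides at ωB97M-V/def2-TZVP//B3LYP-D3(BJ)/def2-SVP in the gas phase for the hydrogen member, -29.0 kcal/mol, and that for the trifluoromethyl member, -28.2 kcal/mol, are about the same.

One more pair of barriers remains for me to read. The barrier in electronic energy above the separated molecules at B3LYP-D3(BJ)/def2-SVP in the gas phase for the hydrogen member, 18.6 kcal/mol, is higher than that for the trifluoromethyl member, 15.2 kcal/mol.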